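Bonds to track in `COC(=O)[C:4]([C:9](C1CCCC1)=[CH2:1])=[N+:8]=[N-:2]>>COC(=O)[C:4]1=[C:9](C2CCCC2)[CH2:1][N:2]=[N:8]1`: C1-N2 forms, joining the methylene end C1 to the terminal nitrogen N2 and closing the ring. C9-C4 rises to a double bond, and C1-C9 and C4-N8 each drop to a single bond. The product as drawn has a five-membered ring of three carbons and two nitrogens, with the ester group and the cyclopentyl group on neighbouring ring carbons.

As drawn, from left to right, this step is a 1,5-electrocyclisation of a vinyldiazo compound to a 3H-pyrazole.

Open points for my later self: how high is the saddle point of this closure, and when I write "the barrier", which number do I mean? How far apart do the different kinds of energy put it? And where does the step end up relative to the reactant?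

First the convention for these notes: energies are given in electronic energy at ωB97M-V/def2-TZVP//B3LYP-D3(BJ)/def2-SVP in the gas phase, unless something else is named, and a barrier is counted from the reactant at its lowest located minimum. The calculation finds a 26.7 kcal/mol barrier in electronic energy above the reactant at its lowest located minimum at ωB97M-V/def2-TZVP//B3LYP-D3(BJ)/def2-SVP in the gas phase. That bare number is my starting point. The saddle point stays the same structure through everything below; only the kind of energy changes from one line of these notes to the next.

Next on the ladder stands a 25.4 kcal/mol barrier in electronic energy with zero-point energy above the reactant at its lowest located minimum at ωB97M-V/def2-TZVP//B3LYP-D3(BJ)/def2-SVP in the gas phase. Going from electronic energy to electronic energy with zero-point energy at B3LYP-D3(BJ)/def2-SVP in the gas phase lowers the barrier, counted from the reactant at its lowest located minimum, by 1.3 kcal/mol.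

The enthalpy of activation is the enthalpy of the saddle point minus that of the reactant, which means the electronic energy difference with the zero-point and thermal energy terms included. For this closure the calculation has a 25.0 kcal/mol barrier in enthalpy above the reactant at its lowest located minimum at ωB97M-V/def2-TZVP//B3LYP-D3(BJ)/def2-SVP in the gas phase. Going from electronic energy to enthalpy at B3LYP-D3(BJ)/def2-SVP in the gas phase lowers the barrier, counted from the reactant at its lowest located minimum, by 1.7 kcal/mol.

Free energy comes next, at first with every mode harmonic, and here the closure carries a 25.5 kcal/mol barrier in free energy (harmonic, 1 atm) above the reactant at its lowest located minimum at ωB97M-V/def2-TZVP//B3LYP-D3(BJ)/def2-SVP in the gas phase. Going from electronic energy to free energy (harmonic, 1 atm) at B3LYP-D3(BJ)/def2-SVP in the gas phase lowers the barrier, counted from the reactant at its lowest located minimum, by 1.1 kcal/mol.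

Now the treatment of the low modes, where the closure carries a 25.7 kcal/mol barrier in free energy (low modes after Grimme, 1 atm) above the reactant at its lowest located minimum at ωB97M-V/def2-TZVP//B3LYP-D3(BJ)/def2-SVP in the gas phase. Going from electronic energy to free energy (low modes after Grimme, 1 atm) at B3LYP-D3(BJ)/def2-SVP in the gas phase moves the barrier, counted from the reactant at its lowest located minimum, by 1.0 kcal/mol, which counts as about the same.

The last rung is the standard state. Switching it, the harmonic treatment gives a 25.5 kcal/mol barrier in free energy (harmonic, 1 M) above the reactant at its lowest located minimum at ωB97M-V/def2-TZVP//B3LYP-D3(BJ)/def2-SVP in the gas phase, and the treatment after Grimme gives a 25.7 kcal/mol barrier in free energy (low modes after Grimme, 1 M) above the reactant at its lowest located minimum at ωB97M-V/def2-TZVP//B3LYP-D3(BJ)/def2-SVP in the gas phase.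

That leaves the question of where the step leads. The closure has a -12.3 kcal/mol reaction energy in electronic energy between the minima at the two ends of the path at ωB97M-V/def2-TZVP//B3LYP-D3(BJ)/def2-SVP in the gas phase. The same step shows a -6.2 kcal/mol reaction energy in electronic energy between the minima at the two ends of the path at B3LYP-D3(BJ)/def2-SVP in the gas phase.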